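`COc1cccc([C:3]#[N+:9][CH-:8][C:2](C#N)=[CH2:5])c1`

No bond has to be broken and one has to be made, C3-C5, in the reaction `COc1cccc([C:3]#[N+:9][CH-:8][C:2](C#N)=[CH2:5])c1>>COc1cccc([C:3]2=[N:9][CH:8]=[C:2](C#N)[CH2:5]2)c1`. As drawn, from left to right, this step is a 1,5-electrocyclisation of a C-vinyl nitrile ylide. The reactant `[CH2:5]=[C:2](C#N)[CH-:8][N+:9]#[C:3]c1cccc(OC)c1` is an open chain of five heavy atoms, C3, N9, C8, C2 and C5, and the two ends of this chain are the atoms that have to meet. C3 carries no hydrogen; it bears a benzene ring with a methoxy group in the meta position and is joined to N9 by a triple bond. N9 bears the formal positive charge. C8 bears the formal negative charge and one hydrogen, and it stands between N9 and C2. C2 carries a cyano group and a double bond to C5, a terminal methylene carbon with two hydrogens. Along the chain the drawn bonds change as well. C3-N9 passes from a triple to a double bond. C8-C2 rises to a double bond. C2-C5 drops to a single bond. The product `COc1cccc([C:3]2=[N:9][CH:8]=[C:2](C#N)[CH2:5]2)c1` is neutral, and what is new in it is a five-membered ring of four carbons and one nitrogen. C3 now bears the benzene ring and the new bond to C5, and C5 has become a ring methylene between C3 and C2. Counted from the reactant at its lowest located minimum: electronic energies, gas phase, geometries from B3LYP-D3(BJ)/def2-SVP throughout. 10.7 kcal/mol at B3LYP-D3(BJ)/def2-SVP, 10.1 kcal/mol at B3LYP-D3(BJ)/def2-TZVP: this step's barrier moves by -0.6 kcal/mol between the two. Over 145 steps of the class, computed alike, that change has a median of -0.6 kcal/mol; its middle eight tenths run from -1.0 kcal/mol to -0.4 kcal/mol: this step lies inside that span. What carries over to a next step computed alike is the barrier at B3LYP-D3(BJ)/def2-SVP plus the class's median, with an allowance of 0.4 kcal/mol, as an estimate of the barrier at B3LYP-D3(BJ)/def2-TZVP: in eight of ten cases or more a counted step stayed within the allowance. For this step the sum of 10.7 kcal/mol and the median is 10.1 kcal/mol; the barrier at B3LYP-D3(BJ)/def2-TZVP is 10.1 kcal/mol, 0.0 kcal/mol away, within the allowance; without the median the distance is 0.6 kcal/mol. This step is itself among the 145 steps counted.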